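Where between these two structures does the top of the path lie? Here is the step as drawn: `C[C@H:6]1[S:2][CH:3]=[C:5]1Br>>C/[CH:6]=[C:5](\Br)[CH:3]=[S:2]`.

As drawn, from left to right, this step is a four-electron ring opening of a 2H-thiete.

I read the left side slowly. The drawn ring has four members. They are S2, C3, C5 and C6, in that order round the ring. C3-C5 is the double bond. C5 carries the bromine. C6 carries the methyl group and a hydrogen. C3 carries a hydrogen.

Now the right side. The ring is gone and I have an open chain. The bromine stays on C5, and the methyl group stays on C6. I do the bookkeeping. S2-C6 breaks. S2-C3 rises to a double bond. C5-C6 rises to a double bond. C3-C5 drops to a single bond.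

That leaves me with questions. How long is S2-C6 at the top? How far have the other three bonds moved by then? Which end of S2-C6 takes up electrons? Does the path pause anywhere?

I start with the breaking bond. The ring gives me an S2-C6 distance of 1.89 Å at the reactant end of the path. The saddle point has an S2-C6 distance of 2.50 Å at the transition state.

Next I need bond orders. Bond orders are Wiberg bond orders in the IAO basis and charges are IAO charges, at B3LYP-D3(BJ)/def2-SVP. The breaking bond shows a bond order of 0.55 for S2-C6 at the transition state. I can place that on its way: S2-C6 has covered 49% of the way to its product bond order. Now the three bonds that shift. The saddle point has a bond order of 1.36 for S2-C3 and a bond order of 1.28 for C5-C6. The drawn double bond stands at a bond order of 1.55 for C3-C5.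

So where is the top? This is a central transition state. And the pause? The path runs in one stage.

On to the electrons. S2 starts with a charge of 0.11 e on S2 at the reactant end of the path and then has a charge of -0.05 e on S2 at the transition state. C6 starts with a charge of -0.13 e on C6 at the reactant end of the path and then has a charge of -0.01 e on C6 at the transition state.

Now I want the cost of reaching the top. What follows is free energy (low modes after Grimme, 1 M) at ωB97M-V/def2-TZVP on geometries from B3LYP-D3(BJ)/def2-SVP in the gas phase, with each barrier counted from the reactant at its lowest located minimum, wherever nothing else is named. The climb comes out as a 26.2 kcal/mol barrier in free energy (low modes after Grimme, 1 M) above the reactant at its lowest located minimum at ωB97M-V/def2-TZVP//B3LYP-D3(BJ)/def2-SVP in the gas phase.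

Where does the step end? The open chain closes the account with a reaction energy of -2.9 kcal/mol in free energy (low modes after Grimme, 1 M) between the reactant and the product, each at its lowest located minimum at ωB97M-V/def2-TZVP//B3LYP-D3(BJ)/def2-SVP in the gas phase.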